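On the left of `COC[C:4]1=[CH:3][CH:2]=[CH:1][C@:6]1(C)[CH:5]=O>>COC[C@@:4]1([CH:5]=O)[CH:3]=[CH:2][CH:1]=[C:6]1C`, the ring carbon C6 bears a methyl group and the formyl carbon C5, and its ring neighbour C4 bears a methoxymethyl group. On the right, C5 is bonded to C4, which keeps the methoxymethyl group, and C6 is an alkene carbon that keeps the methyl group. C5-C6 breaks and C5-C4 forms in the same step. Around the ring, C4-C3 drops to a single bond, C3-C2 rises to a double bond, C2-C1 drops to a single bond and C6-C1 rises to a double bond. The step drawn here, read from left to right, is a [1,5]-sigmatropic shift of an acyl group around a cyclopentadiene ring.

The forecaster reasoned that formyl should be a particularly good migrating group. The forecaster pictured the carbonyl orbitals of the formyl group overlapping with the ring fragment. It reasoned that this overlap would stabilise the migrating carbon in a way that a simple alkyl carbon could not, and that the barrier should stand under that of a methyl migration. The forecaster reasoned that the two sides of the reaction would be close mirrors of each other. The forecaster judged that a plain methyl should stabilise an alkene carbon slightly better than a methoxymethyl group, since its ether oxygen would withdraw a little electron density. It expected the methoxymethyl group beside the formyl group at the quaternary centre to cost a little and to offset part of that gain. The forecaster concluded that the step should be essentially thermoneutral with a very slight downhill tilt.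

What follows is electronic energy at ωB97M-V/def2-TZVP on geometries from B3LYP-D3(BJ)/def2-SVP in the gas phase, with each barrier counted from the reactant at its lowest located minimum, wherever nothing else is named. For the saddle point of this shift, the calculation gives a barrier of 13.7 kcal/mol at ωB97M-V/def2-TZVP//B3LYP-D3(BJ)/def2-SVP in the gas phase, in electronic energy, above the reactant at its lowest located minimum. The blind forecast of 23.0 kcal/mol for the barrier in electronic energy above the reactant at its lowest located minimum at ωB97M-V/def2-TZVP//B3LYP-D3(BJ)/def2-SVP in the gas phase was 9.3 kcal/mol too high. A second starting point gives a barrier of 13.4 kcal/mol at ωB97M-V/def2-TZVP//B3LYP-D3(BJ)/def2-SVP in the gas phase, in electronic energy, above the minimum at the reactant end of the path.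

The level of theory can be varied while the structures stay fixed: one set of structures, the saddle point and the minima on both sides as optimised at B3LYP-D3(BJ)/def2-SVP, gives a barrier in electronic energy above the reactant at its lowest located minimum in the gas phase of 13.0 kcal/mol at B3LYP-D3(BJ)/def2-SVP, 13.1 kcal/mol at B3LYP-D3(BJ)/6-31G(d), 13.8 kcal/mol at ωB97X-D/6-311+G(d,p), 13.7 kcal/mol at ωB97X-D/def2-SVP and 13.7 kcal/mol at ωB97M-V/def2-TZVP. In electronic energy in the gas phase, the change from B3LYP-D3(BJ)/def2-SVP to B3LYP-D3(BJ)/6-31G(d)//B3LYP-D3(BJ)/def2-SVP moves the barrier, counted from the reactant at its lowest located minimum, by 0.1 kcal/mol: the two values count as about the same. Next, in electronic energy in the gas phase, the change from B3LYP-D3(BJ)/def2-SVP to ωB97X-D/def2-SVP//B3LYP-D3(BJ)/def2-SVP moves the barrier, counted from the reactant at its lowest located minimum, by 0.7 kcal/mol: the two values count as about the same. Finally, in electronic energy in the gas phase, the change from B3LYP-D3(BJ)/def2-SVP to ωB97X-D/6-311+G(d,p)//B3LYP-D3(BJ)/def2-SVP moves the barrier, counted from the reactant at its lowest located minimum, by 0.8 kcal/mol: the two values count as about the same.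

The path ends on a -0.2 kcal/mol reaction energy at ωB97M-V/def2-TZVP//B3LYP-D3(BJ)/def2-SVP in the gas phase, in electronic energy, between the minima at the two ends of the path. The calculation gives a -0.7 kcal/mol reaction energy at B3LYP-D3(BJ)/def2-SVP in the gas phase, in electronic energy, between the minima at the two ends of the path. The step has a 0.1 kcal/mol reaction energy at ωB97M-V/def2-TZVP//B3LYP-D3(BJ)/def2-SVP in the gas phase, in electronic energy, between the reactant and the product, each at its lowest located minimum. The blind forecast of -0.5 kcal/mol for the reaction energy in electronic energy between the reactant and the product, each at its lowest located minimum at ωB97M-V/def2-TZVP//B3LYP-D3(BJ)/def2-SVP in the gas phase was 0.6 kcal/mol too low, which counts as a hit.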